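`CC/[CH:4]=[CH:5]/[CH2:2][O:6][CH:7]=[CH2:3]`

An ethyl group sits on C4, and C4 is one end of a carbon-carbon double bond, drawn trans, whose other end is C5. C5 carries the methylene C2, and C2 is bonded to the ether oxygen O6. On the far side of that oxygen stands C7, a methine joined by a double bond to the terminal methylene C3. The whole chain is `CC/[CH:4]=[CH:5]/[CH2:2][O:6][CH:7]=[CH2:3]`. Apart from the ethyl group, the six atoms C2, C3, C4, C5, O6 and C7 carry only hydrogens.

What has to change to get from this chain to an aldehyde? The reaction is `CC/[CH:4]=[CH:5]/[CH2:2][O:6][CH:7]=[CH2:3]>>CC[C@H:4]([CH2:3][CH:7]=[O:6])[CH:5]=[CH2:2]`. C3-C4 forms, joining the two ends of the chain, and O6-C2 breaks. C7-O6 rises to a double bond, which gives the aldehyde group, and C2-C5 rises to a double bond, which gives a vinyl group on C4. C3-C7 drops to a single bond and C5-C4 drops to a single bond. C4 ends up bearing four different groups: the ethyl group, the vinyl group, a hydrogen and the methylene C3 that leads to the aldehyde carbon C7.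

Where, then, does the fork lie? Both paths make and break the same bonds, and on each the reacting atoms form a ring of six atoms at the transition state. They go by different names: the boat path leads to `[CH2:2]=[CH:5][C@H:4](CC)[CH2:3][CH:7]=[O:6]`, and the chair path leads to `[CH2:2]=[CH:5][C@@H:4](CC)[CH2:3][CH:7]=[O:6]`. These two products are drawn as mirror images, with opposite configuration at C4, but the hand drawn is arbitrary: the ether is achiral, and each path gives both enantiomers.

What should the two rings mean for the barriers? The forecaster reasoned that the chair would keep the two three-atom fragments staggered. It reasoned that the ethyl group should then take a pseudo-equatorial position. The forecaster thought that the boat would hold the fragments roughly eclipsed and that repulsion between their filled pi orbitals would follow. It judged that the trans ethyl group would add somewhat to that penalty. The forecaster expected that the chair path would have the lower barrier, and it guessed a size for the gap.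

Energies are given in electronic energy at ωB97M-V/def2-TZVP//B3LYP-D3(BJ)/def2-SVP in the gas phase, unless something else is named, and a barrier is counted from the reactant at its lowest located minimum. The blind forecast that the chair path would have the lower barrier holds: the barrier in electronic energy above the reactant at its lowest located minimum at ωB97M-V/def2-TZVP//B3LYP-D3(BJ)/def2-SVP in the gas phase on the boat path, 37.6 kcal/mol, is higher than that on the chair path, 33.0 kcal/mol. On the size of the gap, the blind forecast of 6.0 kcal/mol for the gap by which the chair path would lie below the other, both barriers taken in electronic energy above the reactant at its lowest located minimum at ωB97M-V/def2-TZVP//B3LYP-D3(BJ)/def2-SVP in the gas phase, came out 1.4 kcal/mol too large, which counts as a hit.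

What comes of the two barriers when they are set against each other? The barrier in electronic energy above the reactant at its lowest located minimum at ωB97M-V/def2-TZVP//B3LYP-D3(BJ)/def2-SVP in the gas phase of the chair path lies 4.6 kcal/mol below that of the boat path, and the chair path is favoured over the boat path, of the paths computed.

Now the transition states themselves. The charges are IAO charges and the bond orders are of Wiberg's kind, in the IAO basis, at B3LYP-D3(BJ)/def2-SVP. The transition state is central in both paths. On the boat path, at the boat transition state, O6-C2 is further along than C3-C4. For the chair, at the chair transition state, O6-C2 is further along than C3-C4. Measured on the bond that breaks, the share of its change in bond order that O6-C2 has made at the boat transition state, 61%, is larger than that at the chair transition state, 55%.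

What of the charges? The calculation places -0.35 e on C3 at the boat transition state and -0.33 e on C3 at the chair transition state. The two paths are about the same in the share of its change in bond order that C3-C4 has made, the charge on O6, the charge on C2 and the charge on C4, all at the transition state.

The products come next. The reaction energy in electronic energy between the separate, relaxed molecules of the two sides at ωB97M-V/def2-TZVP//B3LYP-D3(BJ)/def2-SVP in the gas phase on the boat path, -16.4 kcal/mol, and that on the chair path, -16.4 kcal/mol, are about the same.

How do the barriers look with the method that supplied the geometries? The barrier in electronic energy above the reactant at its lowest located minimum at B3LYP-D3(BJ)/def2-SVP in the gas phase on the chair path, 28.3 kcal/mol, is lower than that on the boat path, 31.8 kcal/mol.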